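Reading `FC(F)(F)[C:4]([CH:3]=[CH2:5])=[O:2].CCO[CH:6]=[CH2:7]>>CCO[C@H:6]1[O:2][C:4](C(F)(F)F)=[CH:3][CH2:5][CH2:7]1`, two bonds have to be made, C5-C7 and O2-C6. The step drawn here, read from left to right, is a hetero-Diels-Alder reaction of a heterodiene with an alkene. The left-hand molecule is a vinyl ketone. Its carbonyl carbon, C4, carries the oxygen O2 and a trifluoromethyl group, and its other neighbour is the vinyl unit, C3 and C5, with C5 as the terminal methylene end. The four atoms O2, C4, C3 and C5 make up the heterodiene. The partner, the alkene, is ethyl vinyl ether: C6 carries the ethoxy oxygen and one hydrogen, and C7 is its terminal methylene end. The new bond C5-C7 joins the two methylene ends, carbon to carbon. The new bond O2-C6 joins the ketone oxygen to the ether carbon. Nothing has to be broken outright; the remaining changes are changes of bond order. Of the drawn double bonds, C4-O2 drops to a single bond, C5-C3 drops to a single bond and C7-C6 drops to a single bond. C3-C4, the single bond between the carbonyl carbon and the vinyl unit, rises to a double bond. At the saddle point the reacting atoms O2, C4, C3, C5, C7 and C6 form a ring of six atoms, and the shape is endo. The product is a six-membered ring with one oxygen in it. C6 now bears the ethoxy group, one hydrogen and the ring oxygen, and it is drawn as a single stereocentre. C4 now bears the trifluoromethyl group and the ring oxygen. Both barriers are electronic energies in the gas phase, counted from the separated molecules, on geometries from B3LYP-D3(BJ)/def2-SVP. This step's barrier is 11.7 kcal/mol at B3LYP/def2-SVP and 3.9 kcal/mol at B3LYP-D3(BJ)/def2-SVP: it moves by -7.8 kcal/mol. That move has a median of -7.4 kcal/mol in its class (153 steps computed alike) and runs from -8.5 kcal/mol to -6.5 kcal/mol in eight of ten: this step lies inside that span. In eight of ten or more of these steps the class's median, added to the barrier at B3LYP/def2-SVP, gave the barrier at B3LYP-D3(BJ)/def2-SVP to within 1.1 kcal/mol: on a next step of the class computed alike allow for that much. This step's own sum, 4.3 kcal/mol, misses its barrier at B3LYP-D3(BJ)/def2-SVP by 0.4 kcal/mol: within the allowance.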